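Across `N#CC[N:6]=[N+:9]=[N-:2].CCOC(=O)C[C:5]#[CH:4]>>CCOC(=O)C[c:5]1[n:6](CC#N)[n:9][n:2][cH:4]1`, the bonds that form are N6-C5 and N2-C4, and the drawing has none that breaks.

The step drawn here, read from left to right, is a 1,3-dipolar cycloaddition of an azide to an alkyne.

On the left stands the azide `N#CC[N:6]=[N+:9]=[N-:2]`. Its three nitrogens form a chain: N6 carries the cyanomethyl group, N9 in the middle carries the formal positive charge, and N2 at the end carries the formal negative charge. Its partner is `[CH:4]#[C:5]CC(=O)OCC`, an ethyl ester with a terminal alkyne. The triple bond joins C4, which bears a hydrogen, to C5, which bears a methylene group attached to the ester carbonyl carbon. On the right stands `CCOC(=O)C[c:5]1[cH:4][n:2][n:9][n:6]1CC#N`, a triazole with a five-membered ring and no formal charges. The ring runs C5, N6, N9, N2, C4 and back to C5. N6-C5 joins the substituted alkyne carbon to the nitrogen with the cyanomethyl group, and these two substituents stand on neighbouring ring atoms. N2-C4 joins the terminal nitrogen of the azide to the alkyne carbon with the hydrogen. C5-C4, a triple bond on the left, is a ring bond on the right, and N9-N2, drawn double in the azide, is a ring bond there too.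

One set of geometries, optimised at B3LYP-D3(BJ)/def2-SVP, serves both levels; the comparison is of electronic energies in the gas phase; each reaction energy is taken between the separate, relaxed molecules of the two sides.

The reaction energy of this step is -71.8 kcal/mol at B3LYP/def2-SVP, -80.0 kcal/mol at B3LYP-D3(BJ)/def2-SVP, a shift of -8.2 kcal/mol.

Within the class, over 427 counted steps, the shift has its median at -6.7 kcal/mol; -8.2 kcal/mol to -5.3 kcal/mol holds eight of ten; this step, one of those counted, lies at the lower end of that span.

Given a further step of the class, take 6.7 kcal/mol off its reaction energy at B3LYP/def2-SVP to estimate the one at B3LYP-D3(BJ)/def2-SVP, with a margin of 1.5 kcal/mol, that span's farthest reach from its median; what the margin covers is the shift's spread among the counted steps, not the error of either level.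

This step by the rule: -71.8 kcal/mol less 6.7 kcal/mol comes to -78.5 kcal/mol; the calculation at B3LYP-D3(BJ)/def2-SVP has -80.0 kcal/mol, 1.5 kcal/mol away, inside the margin.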